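Question: how does `C=C/C=C(\C=C)c1ccc(C)cc1` close to `Cc1ccc(C2=CCCC=C2)cc1`, where on the path does the transition state lie, and how high is the barrier?

Start from the drawn structures, `Cc1ccc(/[C:9](=[CH:8]/[CH:3]=[CH2:6])[CH:5]=[CH2:2])cc1>>Cc1ccc([C:9]2=[CH:5][CH2:2][CH2:6][CH:3]=[CH:8]2)cc1`. The reacting chain runs over six carbons: C2, C5, C9, C8, C3 and C6. C2 and C6 are the two methylene ends. C9 carries the tolyl group, whose methyl group stands at the opposite position of the aryl ring. C5, C8 and C3 each carry one hydrogen and nothing else. In the product C2 and C6 are joined, so a ring is closed, and as drawn it is a six-membered ring. One bond forms, C6-C2, and no bond breaks. C3-C8 rises to a double bond. C9-C5 rises to a double bond. C6-C3 drops to a single bond. C8-C9 drops to a single bond. C5-C2 drops to a single bond.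

What would one expect from these structures alone? The forecaster reasoned that six electrons shift round a cycle in a single motion, so it expected one transition state. The forecaster thought that coiling the chain and making the bond would flow into one another and should add no second stage. As to the height of the barrier, the forecaster assumed the value usual for an unactivated triene. The forecaster judged that the tolyl group takes no direct part in the new bond, so its effect on the barrier should be a small trimming. The forecaster pictured the remote methyl group as without influence. The forecaster argued that the new bond would still be long at the top while the double bonds would be partway through their shift, and it concluded that the transition state should be central.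

Now the computed path, followed from the reactant end. Two conventions come beforehand: what follows is electronic energy at B3LYP-D3(BJ)/def2-SVP in the gas phase wherever nothing else is named, with each barrier counted from the minimum at the reactant end of the path, and bond orders are Wiberg bond orders in the IAO basis.

The thing to watch is the distance between the two methylene ends. On the way up, at 26% of the stretch of the path in which the bonds change the electronic energy at B3LYP-D3(BJ)/def2-SVP in the gas phase is 14.3 kcal/mol above the minimum at the reactant end of the path, with C6-C2 at 2.52 Å (bond order 0.15).

Where does the top of the path lie? In the calculation the transition state comes at 49% of the stretch of the path in which the bonds change. The climb to that point comes out as a barrier of 19.6 kcal/mol in electronic energy above the minimum at the reactant end of the path at B3LYP-D3(BJ)/def2-SVP in the gas phase. A single-point energy on the same geometries yields a barrier of 23.5 kcal/mol in electronic energy above the minimum at the reactant end of the path at ωB97M-V/def2-TZVP//B3LYP-D3(BJ)/def2-SVP in the gas phase.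

Beyond the top, look again at the same pair of atoms, now close to the product end: at 95% of the stretch of the path in which the bonds change the electronic energy at B3LYP-D3(BJ)/def2-SVP in the gas phase is 9.1 kcal/mol below the minimum at the reactant end of the path, with C6-C2 at 1.73 Å (bond order 0.94).

What became of the forecast? On the height of the climb, the blind forecast of 28.0 kcal/mol for the barrier in electronic energy above the minimum at the reactant end of the path at B3LYP-D3(BJ)/def2-SVP in the gas phase lies 8.4 kcal/mol over the calculated value. The blind forecast that the transition state would be central holds: judged by how far the bond changes have come, the transition state is central. Concerning the shape of the path, the forecast that the path would run in one stage holds: the path has a single stage.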